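Read from `CO[C:9](=[O:1])[N-:5][N+:6]#[C:7]c1ccccc1F>>CO[c:9]1[o:1][c:7](-c2ccccc2F)[n:6][n:5]1`, the bond to be made is C7-O1, and the bonds to be given up are one pi bond of C7-N6 and the pi bond of C9-O1. As drawn, from left to right, this step is a ring closure of an N-acyl nitrile imine to a 1,3,4-oxadiazole. The ring closes through the carbonyl oxygen of the alkoxycarbonyl group on nitrogen, not through that group's alkoxy oxygen. The reactant is an open chain, drawn with a formal negative charge on N5 and a formal positive charge on N6, so the molecule as a whole is neutral. N5 is bonded to N6 and to C9, and C9 carries a methoxy group and O1. C7 is joined to N6 by a triple bond and bears an ortho-fluorophenyl group, with the fluorine on the ring carbon next to the point of attachment. The product is a neutral five-membered ring of O1, C7, N6, N5 and C9, drawn with both formal charges gone. N5-C9, a single bond in the reactant, rises to a double bond. Every structure stays as optimised in the gas phase; a solvent model changes the energy alone; a barrier is counted from the reactant at its lowest located minimum; the barriers told here are electronic energies, all at B3LYP-D3(BJ)/def2-SVP. In the gas phase this step's barrier is 11.7 kcal/mol; in a conductor-like polarizable continuum model of acetonitrile it is 13.7 kcal/mol, a shift of +2.0 kcal/mol with the change of medium. With 134 steps of this class counted, the barrier shifts by a median of +1.5 kcal/mol, in eight of ten steps by +0.6 kcal/mol to +1.9 kcal/mol; this step, itself counted, lies above that span. When a further step of the class is taken up, add 1.5 kcal/mol to the value in the gas phase, and the result estimates that step's barrier in the conductor-like model of acetonitrile; the margin on that is 0.9 kcal/mol, the farthest that the span runs from its median; the margin speaks of the shift alone and leaves open whether the continuum model is right; more than half of the median shift is margin here (0.9 kcal/mol of 1.5 kcal/mol): the direction carries to a further step, the size much less so. Worked through for this step, 11.7 kcal/mol plus 1.5 kcal/mol equals 13.2 kcal/mol; in the conductor-like model of acetonitrile the calculation finds 13.7 kcal/mol; the two lie 0.5 kcal/mol apart, inside the margin; with nothing added the gap would be 2.0 kcal/mol; a step past the span's end nearer the median may still be inside the margin, which goes by the longer side.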